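`Cl[C:2]1=[CH:7]C[CH:5]=[CH:8]1.O=C/[CH:3]=[CH:9]/Cl`

Before any number is quoted for this step, what exactly is being crossed? The bonds change within a ring of six atoms at the transition state: C7, C2, C8 and C5 from the diene `ClC1=CCC=C1`, C3 and C9 from its partner `O=C/C=C/Cl`. The labelled reaction is `Cl[C:2]1=[CH:7]C[CH:5]=[CH:8]1.O=C/[CH:3]=[CH:9]/Cl>>O=C[C@@H:3]1[C@H:5]2C[C@H:7]([C:2](Cl)=[CH:8]2)[C@H:9]1Cl`. Two bonds form, C7-C9 and C5-C3. Inside the diene, C7-C2 drops to a single bond, C8-C5 drops to a single bond, and C2-C8 rises to a double bond. In the chloro aldehyde, C9-C3 drops to a single bond. The shape of the transition state is endo, with the diene s-cis. C2 carries a chlorine atom, C9 carries another, and C3 carries the aldehyde group, so the two ends of each partner differ.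

How high is the saddle point, and counted from where? A height means nothing until its convention is fixed. For this text, what follows is electronic energy at ωB97M-V/def2-TZVP on geometries from B3LYP-D3(BJ)/def2-SVP in the gas phase wherever nothing else is named, with each barrier counted from the separated molecules. Under that convention the step has a barrier of 13.2 kcal/mol in electronic energy above the separated molecules at ωB97M-V/def2-TZVP//B3LYP-D3(BJ)/def2-SVP in the gas phase.

Is that the one number that belongs to this saddle point? The geometry was optimised with a different method from the one that supplied the energy. What does the same set of structures yield when the method alone is exchanged? Side by side, with the saddle point and the minima on both sides kept as optimised at B3LYP-D3(BJ)/def2-SVP, the barrier in electronic energy above the separated molecules in the gas phase comes to 6.5 kcal/mol at B3LYP-D3(BJ)/def2-SVP, 9.4 kcal/mol at M06-2X/6-31G(d), 13.1 kcal/mol at ωB97X-D/6-311+G(d,p), 15.8 kcal/mol at ωB97X-D/def2-TZVP and 13.2 kcal/mol at ωB97M-V/def2-TZVP.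

How does each of these stand against the method that produced the geometry? Taking them one at a time, set against B3LYP-D3(BJ)/def2-SVP, M06-2X/6-31G(d)//B3LYP-D3(BJ)/def2-SVP raises the barrier, counted from the separated molecules, by 2.9 kcal/mol, both in electronic energy in the gas phase. Next, set against B3LYP-D3(BJ)/def2-SVP, ωB97X-D/6-311+G(d,p)//B3LYP-D3(BJ)/def2-SVP raises the barrier, counted from the separated molecules, by 6.6 kcal/mol, both in electronic energy in the gas phase. Finally, set against B3LYP-D3(BJ)/def2-SVP, ωB97X-D/def2-TZVP//B3LYP-D3(BJ)/def2-SVP raises the barrier, counted from the separated molecules, by 9.3 kcal/mol, both in electronic energy in the gas phase.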